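`C[Si](C)(C)Cc1ccc[n:6][c:7]1[N:9]=[N+:1]=[N-:8]>>C[Si](C)(C)Cc1ccc[n:6]2[c:7]1[n:9][n:1][n:8]2`

`COc1cccc(-c2ccc[n:6][c:7]2[N:9]=[N+:1]=[N-:8])c1>>COc1cccc(-c2ccc[n:6]3[c:7]2[n:9][n:1][n:8]3)c1`

Taken from left to right as drawn, each of the two reactions is an azide-tetrazole ring closure.

One swap separates the two: the (trimethylsilyl)methyl member carries a (trimethylsilyl)methyl group at the spot where the 3-methoxyphenyl member carries a 3-methoxyphenyl group. Left-hand side, both members: a pyridine ring with ring nitrogen N6 and, on its neighbour C7, an open azide chain. N9 is the chain atom bound to C7, N1 is the middle atom with the formal plus charge, and N8 is the terminal atom with the formal minus charge. Right-hand side, both members: the chain end is tied back onto the ring nitrogen. New bond: N6-N8 forms. Nothing breaks as drawn, and the two formal charges are gone. Ring count for the product: a five-membered ring of four nitrogens and one carbon, fused to the six-membered ring. N6 and C7 are the two shared atoms.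

Now the group. Left-hand side and right-hand side alike, it sits on the other ring neighbour of C7, which puts it next to an atom whose bonds change. In the (trimethylsilyl)methyl member a methylene carbon makes the link to that ring carbon, and silicon with its three methyl groups stands one atom further out. In the 3-methoxyphenyl member a phenyl ring is bound directly to that ring carbon, with the methoxy group meta to the link.

Lower means further towards the negative; at 1.0 kcal/mol or less apart, two reaction energies are too close to call; for both members the reaction energy is taken between the reactant and the product, each at its lowest located minimum, right-hand side less left-hand side; reactants and products keep the structures optimised at B3LYP-D3(BJ)/def2-SVP, at whichever level their energy is computed; what is compared throughout is the electronic reaction energy in the gas phase.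

At B3LYP-D3(BJ)/def2-SVP the (trimethylsilyl)methyl member shows a reaction energy of -0.9 kcal/mol, the 3-methoxyphenyl member one of -2.4 kcal/mol; the difference comes to 1.5 kcal/mol, and the lower value belongs to the 3-methoxyphenyl member.

At B3LYP-D3(BJ)/def2-TZVP, -0.8 kcal/mol is computed as the reaction energy of the (trimethylsilyl)methyl member, -1.6 kcal/mol as that of the 3-methoxyphenyl member: too close to call, the difference being 0.8 kcal/mol.

The difference, the 3-methoxyphenyl member's reaction energy less the (trimethylsilyl)methyl member's, is what a formal exchange would cost or give: the 3-methoxyphenyl member's reaction forwards together with the (trimethylsilyl)methyl member's backwards.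

The (trimethylsilyl)methyl member's reaction energy shifts by +0.1 kcal/mol between B3LYP-D3(BJ)/def2-SVP and B3LYP-D3(BJ)/def2-TZVP; the 3-methoxyphenyl member's shifts by +0.8 kcal/mol: the difference goes from -1.5 kcal/mol to -0.8 kcal/mol, a change of 0.7 kcal/mol.

The count for this class covers 447 pairs built from 391 reactions: this change of level shifts a reaction energy by 0.1 kcal/mol and the difference within a pair by 0.1 kcal/mol, median sizes; in eight pairs out of ten the difference changes by at most 0.3 kcal/mol; 162 pairs can be ranked at B3LYP-D3(BJ)/def2-SVP, and at B3LYP-D3(BJ)/def2-TZVP the ranking is unchanged in 153, reversed in none and lost, as too close, in 9; this pair was itself counted for the class.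

Looking ahead to the next pair of this class, carry the difference at B3LYP-D3(BJ)/def2-SVP over unchanged; eight times out of ten the difference at B3LYP-D3(BJ)/def2-TZVP lies within 0.3 kcal/mol of that; the lower member stays the lower in 153 of 162 pairs that can be ranked; here the difference is no steadier than a single reaction energy, whose median shift is 0.1 kcal/mol against 0.1 kcal/mol; agreement between the two settings is counted; the accuracy of either level is a separate matter.

In this pair the difference changes by 0.7 kcal/mol, outside the rule's 0.3 kcal/mol; the ranking that can be given at B3LYP-D3(BJ)/def2-SVP, with the 3-methoxyphenyl member lower, is too close to call at B3LYP-D3(BJ)/def2-TZVP.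

How often such an estimate holds was counted on some computed cases of the class; for further cases it may hold less often.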